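Looking at `Fc1ccc([C:7](=[CH:8]/[CH:9]=[CH2:3])/[CH:4]=[CH:6]\[CH3:11])cc1>>Fc1ccc([C:7](/[CH:8]=[CH:9]\[CH3:3])=[CH:4]/[CH:6]=[CH2:11])cc1`, which bonds have to be made and broken, and what sits on each reacting atom?

H11-C3 has to be made and H11-C11 has to be broken; these are the one bond that forms and the one bond that breaks, and every other change lies along the carbon chain that links C11 to C3. The step drawn here, read from left to right, is a [1,7]-sigmatropic hydrogen shift.

Take the reactant atom by atom. It has an open chain of seven carbons, running C11, C6, C4, C7, C8, C9, C3, and C11 and C3 are its two ends. C11 is a methyl group: it holds H11 and two further hydrogens, and it is bonded to C6. C3 is a methylene end with two hydrogens. The three double bonds of the chain are C6-C4, C7-C8 and C9-C3, and the single bonds C4-C7 and C8-C9 stand between them. C6, C4, C8 and C9 each bear one hydrogen. C7 bears none; it carries the phenyl ring, whose fluorine stands para to C7.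

With the former H11 on C3, the bonding of the chain is redrawn. C11-C6 rises to a double bond, C4-C7 rises to a double bond, and C8-C9 rises to a double bond. C6-C4 drops to a single bond, C7-C8 drops to a single bond, and C9-C3 drops to a single bond.

In the product C3 is the methyl group, now bearing the former H11, and C11 is a methylene end. The fluorophenyl ring stays on C7, whose double bond now runs to C4. Read without labels, the product is the same structure as the reactant: the labels alone tell the two apart.

Both barriers count from the reactant at its lowest located minimum, at B3LYP-D3(BJ)/def2-SVP in the gas phase, with geometries and harmonic frequencies of that level; in this class one molecule passes through the saddle point. Zero-point energy is what a molecule's vibrations keep at absolute zero; a barrier takes in its change from starting point to saddle point. In electronic energy 20.7 kcal/mol, with zero-point energy 18.5 kcal/mol: this reaction's correction comes to -2.2 kcal/mol. In the 333 reactions counted for this class the median correction is -2.6 kcal/mol, four in five from -3.0 kcal/mol to -2.2 kcal/mol. For a further reaction of the class: its electronic barrier less 2.6 kcal/mol, margin 0.4 kcal/mol: enough in at least four of five counted reactions. What the median correction gives here, 18.1 kcal/mol, misses the computed 18.5 kcal/mol by 0.4 kcal/mol: inside the margin.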